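`C[C:2]1=[C:5](c2cccc(F)c2)[C@@H:7]2CC[C@H:3]1[C:1]2=[O:6]>>C[C:2]1=[CH:3]CC[CH:7]=[C:5]1c1cccc(F)c1.[C-:1]#[O+:6]`

`C[C:2]1=[C:5](c2ccncc2)[C@@H:7]2CC[C@H:3]1[C:1]2=[O:6]>>C[C:2]1=[CH:3]CC[CH:7]=[C:5]1c1ccncc1.[C-:1]#[O+:6]`

Read from left to right, both reactions drawn here are of one class: each is a cheletropic loss of carbon monoxide from a cyclic ketone to a diene.

The two structures differ at one position: the group on C5 is a 3-fluorophenyl ring in the 3-fluorophenyl member and a 4-pyridyl ring in the 4-pyridyl member. The rest of the drawing is common to both. Each reactant is a bicyclic ketone, in which a one-carbon carbonyl bridge spans a six-membered carbon ring. That bridge is C1, double-bonded to O6 and joined to the two bridgehead atoms C3 and C7. Apart from the bridge, two links connect C3 and C7: one passes through two methylene groups, the other through C2 and C5, which share a double bond. C2 carries a methyl group and is bonded to C3; C5 carries the varied ring and is bonded to C7.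

Two bonds break in both reactions, C7-C1 and C3-C1; none forms. As drawn, C7-C5 rises to a double bond, C2-C3 rises to a double bond, and C5-C2 drops to a single bond. The varied group stands on C5, an atom that keeps all its neighbours, and C5 is next to C7, one of the two atoms that lose their bond to C1. The fluorine of the 3-fluorophenyl ring stands meta to the carbon attached to C5, and the nitrogen of the 4-pyridyl ring stands para to it. One product is carbon monoxide, made up of C1 and O6 and drawn with a triple bond. The other is a diene: a six-membered ring with two conjugated double bonds, its methyl group and varied ring on neighbouring carbons.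

No lower barrier is named where the two lie within 1.0 kcal/mol; the two barriers have the same kind of zero: the reactant at its lowest located minimum; electronic energy and the gas phase apply to every barrier here; the energies at both levels rest on the geometries optimised at B3LYP-D3(BJ)/def2-SVP.

The 3-fluorophenyl member's barrier stands at 37.5 kcal/mol and the 4-pyridyl member's at 38.8 kcal/mol at B3LYP/def2-SVP; the gap is 1.3 kcal/mol, and the lower barrier is the 3-fluorophenyl member's.

At B3LYP-D3(BJ)/def2-SVP the barrier is 36.5 kcal/mol for the 3-fluorophenyl member and 37.8 kcal/mol for the 4-pyridyl member; the 3-fluorophenyl member's is the lower by 1.3 kcal/mol.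

With the change of level the 3-fluorophenyl member's barrier moves by -1.0 kcal/mol and the 4-pyridyl member's by -1.0 kcal/mol; the gap, the 4-pyridyl member's barrier less the 3-fluorophenyl member's, stays at +1.3 kcal/mol: unchanged to the tenth.

Across 320 counted pairs of 264 reactions in this class, the median size of a barrier's move is 1.0 kcal/mol, that of a gap's move 0.3 kcal/mol; 0.6 kcal/mol or less is the move of eight gaps in ten; the order that is called at B3LYP/def2-SVP, in 129 pairs, stands at B3LYP-D3(BJ)/def2-SVP in 110, is turned round in none and is too close to call in 19; this pair is one of those counted.

When a further pair of the class is taken up, the gap at B3LYP/def2-SVP stands for the gap at B3LYP-D3(BJ)/def2-SVP, give or take 0.6 kcal/mol in eight cases of ten; the barriers themselves move at least twice as far: 1.0 kcal/mol in the median against 0.3 kcal/mol; what is counted is what the change of level does to a pair's gap, not the error of either level.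

Worked on this pair: a move of 0.0 kcal/mol, within the allowance of 0.6 kcal/mol; the pair's order holds: the 3-fluorophenyl member has the lower barrier at B3LYP/def2-SVP and at B3LYP-D3(BJ)/def2-SVP.

How often such an estimate holds was counted on some computed cases of the class; for further cases it may hold less often.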